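Which groups sit on or next to the reacting atoms? The reaction as drawn is `COC(=O)C[N+:7](=[CH2:3])[O-:6].CO[C:9]#[CH:1]>>COC(=O)C[N:7]1[CH2:3][CH:1]=[C:9](OC)[O:6]1`. In the nitrone `COC(=O)C[N+:7](=[CH2:3])[O-:6]`, N7 carries a formal positive charge and O6 a formal negative one. N7 has three neighbours: O6, the methylene carbon C3 through a double bond, and a second methylene carbon that links N7 to the methyl ester group. C3 bears two hydrogens and no other group. O6 has N7 as its one neighbour.

What sits on the alkyne? In `CO[C:9]#[CH:1]`, C9 bears a methoxy group through its oxygen, and C1 is the terminal carbon with one hydrogen. C1-C9 is a triple bond.

Which end meets which? The product `COC(=O)C[N:7]1[CH2:3][CH:1]=[C:9](OC)[O:6]1` settles it as drawn: C3 is bonded to C1, and O6 is bonded to C9. The methylene end of the nitrone thus joins the hydrogen-bearing end of the alkyne, and O6 joins the carbon with the methoxy group.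

What becomes of the other bonds? C3-N7 drops to a single bond. C1-C9 drops to a double bond, with the methoxy group on C9. N7-O6 is drawn single on both sides. The formal charges on N7 and O6 are gone in the product, and the ester arm stays on N7 as drawn.

What ring results? The nitrone brings three ring atoms and the alkyne brings two. The product holds a five-membered ring that runs N7, C3, C1, C9, O6 and back to N7.

What does the path look like between these structures? C3-C1 and O6-C9 form in the same step, and at the saddle point the reacting atoms form a ring of five atoms. How high is that saddle point?

Each number in a solvent rests on single points at the gas-phase geometries, in electronic energy at B3LYP-D3(BJ)/def2-SVP, and is set against the gas phase; the barrier is counted from the complex of the two partners; up to 0.5 kcal/mol counts as about the same. The calculation finds a barrier of 11.7 kcal/mol in the gas phase for this step. With the conductor-like model, acetonitrile raises the barrier by 1.0 kcal/mol; toluene raises it by 0.5 kcal/mol: the second counts as about the same as in the gas phase. With SMD, acetonitrile raises the barrier by 0.6 kcal/mol; toluene raises it by 0.2 kcal/mol: the second counts as about the same as in the gas phase. Which of the two continuum models is used, the conductor-like one or SMD, moves the barrier by no more than 0.5 kcal/mol for either solvent.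

Charges are IAO charges. The labelled atoms are C3, N7 and O6 of the nitrone and C1 and C9 of the alkyne: C3-C1 and O6-C9 form, C3-N7 drops to a single bond and C1-C9 drops to a double bond. The labelled atoms bear 0.15 e less charge, whatever its sign, at the transition state than at the reactant end of the path. Of every 100 steps computed alike whose labelled atoms bear over 0.10 e less charge, signs aside, at the transition state, acetonitrile in the conductor-like model lowers the barrier in 31, leaves it about the same in 36 and raises it in 33: this step is one of the 33 with the higher barrier; in SMD acetonitrile raises this step's barrier.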